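Start with what you can read straight off the drawing, `O=[C:1]=[N:8][C:5](O)=[CH2:7]>>O=[C:1]1[N:8]=[C:5](O)[CH2:7]1`, and ask which groups sit on the reacting atoms. The steps classed with this one are steps that start from one molecule, taken from a public data set and computed anew; they share one pattern of bonds with it: a carbon-carbon bond forms, a carbon-nitrogen single bond becomes a double bond, a carbon-carbon double bond becomes a single bond and a carbon-nitrogen double bond becomes a single bond. Membership goes by the changing bonds and by which of them share an atom, not by what else the molecule bears; the largest member has 10 non-hydrogen atoms. What do you have on the left? One open-chain molecule, with the four reacting atoms in a row: C7, C5, N8, C1. C7 is the methylene end of a carbon-carbon double bond. C5, the other end of that double bond, bears a hydroxyl group, so this part of the molecule is an enol. N8 links C5 to C1 and is the nitrogen of an isocyanate group: C1 carries one double bond to N8 and another to its oxygen. Which atoms have to meet? The two ends of the row, C7 and C1. The new bond C7-C1 forms. C5-C7 drops to a single bond. C5-N8 rises to a double bond. N8-C1 drops to a single bond. What is new on the right? A four-membered ring of C1, N8, C5 and C7. C7 now bears its two hydrogens between two ring carbons, C1 is a ring carbonyl carbon, and C5 holds its hydroxyl group beside the new double bond to N8. Counted from the minimum at the reactant end of the path: electronic energies, gas phase, geometries from B3LYP-D3(BJ)/def2-SVP throughout. Between B3LYP/def2-SVP and B3LYP-D3(BJ)/def2-SVP this step's barrier moves by -0.2 kcal/mol: from 33.4 kcal/mol to 33.2 kcal/mol. In its class, 289 steps computed alike, the same change comes to -0.3 kcal/mol in the median and to between -0.8 kcal/mol and +0.1 kcal/mol in eight of ten: this step lies inside that span. In the median the class hardly moves, by -0.3 kcal/mol: what matters is the allowance; for a next step computed alike expect the barrier at B3LYP-D3(BJ)/def2-SVP within 0.5 kcal/mol of its barrier at B3LYP/def2-SVP plus the class's median: in the class itself that held for eight of ten or more of the steps. Left as it stands, this step's 33.4 kcal/mol at B3LYP/def2-SVP lies 0.2 kcal/mol from its barrier at B3LYP-D3(BJ)/def2-SVP; once the median is added the distance is 0.1 kcal/mol (the sum: 33.1 kcal/mol): within the allowance. This step is itself among the 289 steps counted.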